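Look first at what sits on the reacting atoms in `CCC[CH2:3][OH:6].C[C:4](CCC#N)=[O:1]>>CCC[CH:3]=[O:6].C[C@H:4](CCC#N)[OH:1]`. C3 carries a propyl chain, the hydroxyl oxygen O6 with its H6, and H3. C4 is the carbonyl carbon of the ketone, with O1 double-bonded to it, a methyl group on one side and on the other a chain of two methylene groups ending in the cyano group. As drawn, from left to right, this step is an uncatalysed transfer of two hydrogens from an alcohol to a carbonyl group. Four bonds to hydrogen change: H3-C3 and O6-H6 break, while H3-C4 and H6-O1 form. C3-O6 gains double-bond character and C4-O1 drops to a single bond.

From these structures the forecaster pictured H3 moving as a hydride and H6 as a proton in one event. The forecaster reasoned that no metal or acid would be there to help. It expected the hydride to leave a carbon with little activation and to reach a carbon only modestly electrophilic. It pictured a long bent hydride bridge and charge separation in the ring. The propyl chain should help C3 slightly, and the methyl group should hinder C4 slightly. The cyano group should pull only weakly on C4.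

On the balance of the two sides, the forecaster reasoned that reducing an aldehyde would release more energy than reducing a ketone. It reasoned that two alkyl groups on the carbonyl carbon would stabilise the ketone. It concluded that making the aldehyde and consuming the ketone should run mildly uphill. The cyano group should leave that balance nearly unchanged.

To put energies on this, here the level is ωB97M-V/def2-TZVP//B3LYP-D3(BJ)/def2-SVP in the gas phase, energies are told in electronic energy and a barrier is measured from the separated molecules, save where something else is named. The calculation finds a barrier of 29.2 kcal/mol in electronic energy above the separated molecules at ωB97M-V/def2-TZVP//B3LYP-D3(BJ)/def2-SVP in the gas phase. The blind forecast of 38.0 kcal/mol for the barrier in electronic energy above the separated molecules at ωB97M-V/def2-TZVP//B3LYP-D3(BJ)/def2-SVP in the gas phase came out 8.8 kcal/mol too high.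

The same saddle point can be quoted in other kinds of energy. With zero-point energy the climb comes out as a barrier of 26.5 kcal/mol in electronic energy with zero-point energy above the separated molecules at ωB97M-V/def2-TZVP//B3LYP-D3(BJ)/def2-SVP in the gas phase. In enthalpy the step has a barrier of 25.5 kcal/mol in enthalpy above the separated molecules at ωB97M-V/def2-TZVP//B3LYP-D3(BJ)/def2-SVP in the gas phase. Free energy with harmonic vibrations brings a barrier of 40.1 kcal/mol in free energy (harmonic, 1 atm) above the separated molecules at ωB97M-V/def2-TZVP//B3LYP-D3(BJ)/def2-SVP in the gas phase.

The treatment of low modes after Grimme lets each vibration's entropy lie between that of a harmonic oscillator and that of a free rotor, closer to the rotor the softer the vibration, while zero-point energy and enthalpy stay harmonic. Free energy with that treatment comes to a barrier of 40.7 kcal/mol in free energy (low modes after Grimme, 1 atm) above the separated molecules at ωB97M-V/def2-TZVP//B3LYP-D3(BJ)/def2-SVP in the gas phase. A change of standard state gives the harmonic free energy as a barrier of 38.2 kcal/mol in free energy (harmonic, 1 M) above the separated molecules at ωB97M-V/def2-TZVP//B3LYP-D3(BJ)/def2-SVP in the gas phase. The same change with the low modes treated after Grimme leaves a barrier of 38.8 kcal/mol in free energy (low modes after Grimme, 1 M) above the separated molecules at ωB97M-V/def2-TZVP//B3LYP-D3(BJ)/def2-SVP in the gas phase.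

Now to where the step leads. The path ends on a reaction energy of -0.3 kcal/mol in electronic energy between the minima at the two ends of the path at B3LYP-D3(BJ)/def2-SVP in the gas phase. The same two minima show a reaction energy of -0.9 kcal/mol in electronic energy between the minima at the two ends of the path at ωB97M-V/def2-TZVP//B3LYP-D3(BJ)/def2-SVP in the gas phase. The separated products show a reaction energy of 1.6 kcal/mol in electronic energy between the separate, relaxed molecules of the two sides at ωB97M-V/def2-TZVP//B3LYP-D3(BJ)/def2-SVP in the gas phase. The blind forecast of 4.0 kcal/mol for the reaction energy in electronic energy between the separate, relaxed molecules of the two sides at ωB97M-V/def2-TZVP//B3LYP-D3(BJ)/def2-SVP in the gas phase came out 2.4 kcal/mol too high.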